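`Cl[C@H:4]1[CH2:1][CH:5]=[N:2]1`

Bonds to deal with, by label: C1-C4 breaks, C1-C5 rises to a double bond, N2-C4 rises to a double bond, and C5-N2 drops to a single bond. All of this happens within one ring, and no bond forms between atoms that start out unconnected.

Reactant: `Cl[C@H:4]1[CH2:1][CH:5]=[N:2]1`. It is a four-membered ring of three carbons and one nitrogen, with one double bond in the ring. Going round it, C4 is joined to C1 and N2, C1 is joined to C5, and C5 is joined to N2 by the drawn double bond. The one substituent is a chlorine on C4, the saturated carbon next to nitrogen. C4 also carries one hydrogen and is the stereocentre of the molecule. C1 is a methylene group between C4 and C5. C5 carries one hydrogen, and N2 carries none. The chlorine therefore stands at one end of the bond that breaks, and the methylene carbon C1 stands at the other end.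

Product: `Cl/[CH:4]=[N:2]\[CH:5]=[CH2:1]`. It is an open chain of four atoms in the order C4, N2, C5, C1, with the chlorine on the C4 end. Reading along the chain gives double bond, single bond, double bond. C1 is now a methylene end, joined to C5 and still holding its two hydrogens. C5 keeps its hydrogen and stands between C1 and N2. C4 keeps both chlorine and hydrogen, but it is no longer a stereocentre. The drawing fixes the geometry at the double bond between C4 and N2, with chlorine and C5 on the same side. No atom leaves and no hydrogen moves, so product and reactant are isomers.

As drawn, this reaction is a four-electron ring opening of a 1-azetine; a card of that class is counted over 44 such reactions that we have computed ourselves, each with a path that joins its two ends; all of them are computed here along the path that forms the new carbon-nitrogen double bond in the (Z) form, and start from a 1-azetine with a group at position 4, the saturated carbon on nitrogen. The level is ωB97M-V/def2-TZVP//B3LYP-D3(BJ)/def2-SVP in the gas phase, the energies are electronic, and a barrier counts from the minimum at the reactant end of the path. From 35.7 kcal/mol to 42.9 kcal/mol run the middle eight tenths of the card's barriers; the median of all is 39.2 kcal/mol. The card's test on itself: each member is left out in turn and given the median of the others; the mean absolute error is 1.9 kcal/mol, and 68% of the estimates lie within two kcal/mol. Left out in its turn, this reaction is given 39.2 kcal/mol. Computed for this reaction itself, the barrier is 45.0 kcal/mol. That lies over the upper end of the span of the card's middle eight tenths. The estimate is 5.8 kcal/mol too low; this miss is larger than the card's mean error, 1.9 kcal/mol. At the saddle point, for C1-C4 the card's middle eight tenths run from 2.13 Å to 2.17 Å, the card's estimate is 2.16 Å, the calculated length 2.14 Å. By how far its bonds have changed, this is a central transition state.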